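The reactant `COC(OC)[C@H:7]1[C:2](=O)[C:5](C)=[C:1]1C` holds a ring of four carbon atoms. C7 carries a hydrogen and the dimethoxymethyl group. C2, its neighbour in the ring, is the carbonyl carbon. C5 and C1 each carry a methyl group and share the ring's double bond, with C5 next to C2 and C1 next to C7. Drawn from end to end, the step is `COC(OC)[C@H:7]1[C:2](=O)[C:5](C)=[C:1]1C>>COC(OC)/[CH:7]=[C:1](/C)[C:5](C)=[C:2]=O`.

As drawn, from left to right, this step is an electrocyclic ring opening of a cyclobutenone to a vinylketene.

The labels show what changes. C2-C7 breaks, and the ring is open. C2-C5 rises to a double bond, which leaves C2 with two double bonds, one to oxygen and one to C5. C1-C7 rises to a double bond, and C5-C1 drops to a single bond. The dimethoxymethyl group stays on C7, and both methyl groups stay on their carbons.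

How high is the saddle point between these two structures, and from where is that height counted? The level here is ωB97M-V/def2-TZVP//B3LYP-D3(BJ)/def2-SVP in the gas phase and the kind of energy electronic energy, save where another is named; a barrier is measured from the reactant at its lowest located minimum. On that footing the climb comes out as a 32.4 kcal/mol barrier at ωB97M-V/def2-TZVP//B3LYP-D3(BJ)/def2-SVP in the gas phase, in electronic energy, above the reactant at its lowest located minimum.

Is there a second place to start the count? The path itself ends, on the reactant side, in a minimum of its own. From that minimum the calculation has a 32.5 kcal/mol barrier at ωB97M-V/def2-TZVP//B3LYP-D3(BJ)/def2-SVP in the gas phase, in electronic energy, above the minimum at the reactant end of the path.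

What does the barrier read at other levels, with the structures held as they are? Level after level on the same structures (the saddle point and the minima on both sides, from B3LYP-D3(BJ)/def2-SVP), the barrier in electronic energy above the reactant at its lowest located minimum in the gas phase reads 30.1 kcal/mol at B3LYP-D3(BJ)/def2-SVP, 28.2 kcal/mol at B3LYP-D3(BJ)/def2-TZVP, 34.1 kcal/mol at ωB97X-D/6-311+G(d,p), 35.6 kcal/mol at ωB97X-D/def2-SVP and 32.4 kcal/mol at ωB97M-V/def2-TZVP.

How far does each of these stand from the level that produced the geometries? Set against B3LYP-D3(BJ)/def2-SVP, B3LYP-D3(BJ)/def2-TZVP//B3LYP-D3(BJ)/def2-SVP lowers the barrier, counted from the reactant at its lowest located minimum, by 1.9 kcal/mol, both in electronic energy in the gas phase. Next, set against B3LYP-D3(BJ)/def2-SVP, ωB97X-D/6-311+G(d,p)//B3LYP-D3(BJ)/def2-SVP raises the barrier, counted from the reactant at its lowest located minimum, by 4.0 kcal/mol, both in electronic energy in the gas phase. And set against B3LYP-D3(BJ)/def2-SVP, ωB97X-D/def2-SVP//B3LYP-D3(BJ)/def2-SVP raises the barrier, counted from the reactant at its lowest located minimum, by 5.5 kcal/mol, both in electronic energy in the gas phase.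

Where does the step lead? In `COC(/[CH:7]=[C:1](/C)[C:5](C)=[C:2]=O)OC` the ring is gone, C2 is the ketene carbon, and the chain runs from C7 through C1 and C5 to C2. The step shows a 6.1 kcal/mol reaction energy at B3LYP-D3(BJ)/def2-SVP in the gas phase, in electronic energy, between the minima at the two ends of the path. It has a 9.6 kcal/mol reaction energy at ωB97M-V/def2-TZVP//B3LYP-D3(BJ)/def2-SVP in the gas phase, in electronic energy, between the minima at the two ends of the path.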